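Bonds that change in `CO[C:1]1=[C:3](F)[CH2:9][O:5][C:7](=O)[CH2:6]1>>CO[C:1]([C:3](F)=[CH2:9])=[CH2:6].O=[C:7]=[O:5]`: C6-C7 breaks, C9-O5 breaks, and no pair of atoms that starts out unbonded gets joined. The rest is bookkeeping between neighbours. C6-C1 rises to a double bond, C3-C9 rises to a double bond, O5-C7 rises to a double bond, and C1-C3 drops to a single bond.

Now the starting structure, `CO[C:1]1=[C:3](F)[CH2:9][O:5][C:7](=O)[CH2:6]1`. Going round the ring from C1, the atoms are C1, C3, C9, O5, C7 and C6, then back to C1: six ring atoms, five of them carbon and one oxygen. C1 carries the methoxy group and C3 carries the fluorine, and these two carbons share the one carbon-carbon double bond of the ring. C7 is the carbonyl carbon. It is bonded to the ring oxygen O5 and to the methylene carbon C6, and it carries a second oxygen outside the ring. C9 is the other methylene carbon, bonded to C3 and O5.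

Cut C6-C7 and C9-O5 and the ring falls into two fragments. One fragment is O5, C7 and the carbonyl oxygen, three atoms that leave as `O=[C:7]=[O:5]`, with C7 holding two double bonds to oxygen. The other fragment is the four-carbon chain C6, C1, C3, C9, which is `CO[C:1]([C:3](F)=[CH2:9])=[CH2:6]`: a diene with methylene ends C6 and C9, the methoxy group still on C1 and the fluorine still on C3. One molecule goes in, two come out. What does it take to pass the saddle point between these structures?

Each number in a solvent rests on single points at the gas-phase geometries, in electronic energy at B3LYP-D3(BJ)/def2-SVP, and is set against the gas phase; the barrier is counted from the minimum at the reactant end of the path; up to 0.5 kcal/mol counts as about the same. The calculation finds a barrier of 29.9 kcal/mol in the gas phase for this break-up of the ring. In acetonitrile the conductor-like model lowers the barrier by 4.6 kcal/mol and SMD lowers it by 3.7 kcal/mol. In toluene the conductor-like model lowers the barrier by 2.4 kcal/mol and SMD lowers it by 1.5 kcal/mol. Acetonitrile leaves the barrier 2.2 kcal/mol below where toluene leaves it, both in the conductor-like model. By charge is meant the IAO charge. The labelled atoms are the six ring atoms as drawn, C1, C3, C9, O5, C7 and C6, and the bonds that change at them are C6-C7, C9-O5, C6-C1, C3-C9, O5-C7 and C1-C3. At the transition state the labelled atoms bear 0.39 e more charge, signs aside, than at the reactant end of the path. In every 100 steps computed alike whose labelled atoms bear over 0.10 e more charge, signs aside, at the transition state, acetonitrile in the conductor-like model lowers the barrier in 73, raises it in 7 and leaves it about the same in 20: this step belongs to the 73 with the lower barrier; in SMD acetonitrile lowers this step's barrier.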